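The bonds to look for in `CC(=O)O[C:1](=[CH2:4])[CH2:9][N+:8](C)(C)[O-:2]>>CC(=O)O[C:1]([CH2:4][O:2][N:8](C)C)=[CH2:9]` are C4-O2, which has to be made, and C9-N8, which has to be broken. The step drawn here, read from left to right, is a [2,3]-Meisenheimer rearrangement of an allylic amine oxide.

The left side is one molecule, neutral overall, with two formal charges in it: plus on N8, minus on O2. N8 is the nitrogen of the amine oxide, and two methyl groups stand on it. The allyl part hangs on N8 through C9, a methylene carbon, and runs on through C1 to C4, the methylene end of the carbon-carbon double bond. C1, the middle carbon of that unit, bears an acetate group through the ester oxygen, and the alkene is an enol acetate. Read along the atoms, O2, N8, C9, C1 and C4 make a chain of five, and the new bond joins its two ends.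

The right side is again one molecule, built from the same atoms. O2 now stands between C4 and N8, and the formal charges are gone: the product is a neutral hydroxylamine ether, with the dimethylamino nitrogen on oxygen. C9, cut from nitrogen, is now the methylene end of the alkene. C1-C9 rises to a double bond, and C4-C1 drops to a single bond.

For both reaction energies the reactant side's energy is taken off the product side's: a difference between the reactant and the product, each at its lowest located minimum; in this class one molecule becomes another; the geometries, the harmonic frequencies and the energies all come from one level, B3LYP-D3(BJ)/def2-SVP in the gas phase. In electronic energy the reaction energy is -13.8 kcal/mol, with zero-point energy -14.5 kcal/mol: this step's correction comes to -0.7 kcal/mol. The correction is a change in zero-point energy, the energy that every vibration keeps even at absolute zero: no molecule is gained or lost here, so the correction reflects stiffer or softer vibrations, not more or fewer of them. Across all classes, over 17,607 computed steps in which one molecule becomes another (none larger than 26 non-hydrogen atoms), the corrections have their median at 0.0 kcal/mol; -0.9 kcal/mol to +1.9 kcal/mol holds four in five; so the rule by the count of molecules reads, for a step of no known class: its electronic reaction energy unchanged, with 1.9 kcal/mol as the margin. -0.6 kcal/mol is the median correction of 91 counted steps of this one class; four in five of them lie from -1.0 kcal/mol to -0.1 kcal/mol; this step's own correction lies inside that range. For a further step of the class: take 0.6 kcal/mol off its electronic reaction energy to obtain the one with zero-point energy; margin 0.5 kcal/mol (how far that range reaches from its median: at least four in five of the counted steps stay within that margin); such a margin covers the correction alone and says nothing of how accurate either reaction energy is; a class whose margin is over half of its median (0.5 kcal/mol on 0.6 kcal/mol) settles the correction's sign in four cases of five and leaves its size between -1.0 kcal/mol and -0.1 kcal/mol: the sign carries over, the amount does not. This step by the count of molecules: -13.8 kcal/mol unchanged, against -14.5 kcal/mol from the calculation, a gap of 0.7 kcal/mol, inside the count's margin of 1.9 kcal/mol. The class's rule, worked likewise: -13.8 kcal/mol less 0.6 kcal/mol gives -14.4 kcal/mol, and that lies 0.1 kcal/mol from the computed -14.5 kcal/mol, inside the class's margin of 0.5 kcal/mol; the nearer estimate is the class's.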